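Student: How close can one come to the barrier and the saddle-point geometry of this fragmentation from the drawn structures alone?

Let us take one attempt and hold it against the calculation. The forecaster could see the structures, the list of bonds that change, and the level and medium that were asked about. It saw no energy, no distance and no bond order. The reaction is `C[N:5]([CH:9]=O)[C:1](=O)[CH3:3]>>C[N:5]=[C:1]=O.O=[CH:9][CH3:3]`. In the reactant `[CH3:3][C:1](=O)[N:5](C)[CH:9]=O` the nitrogen N5 carries a methyl group, the formyl carbon C9 and the acetyl carbon C1, and C1 in turn carries the methyl carbon C3. On the product side stand two molecules, `C[N:5]=[C:1]=O` and `[CH3:3][CH:9]=O`. Between the two pictures C3-C9 forms, C3-C1 breaks, N5-C9 breaks, and N5-C1 rises to a double bond. The four reacting atoms C3, C1, N5 and C9 make up a ring of four atoms at the transition state.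

Now the reasoning. The forecaster reasoned that a saturated carbon shared between two carbons in a four-membered arrangement would overlap poorly with both partners. It thought that no lone pair would assist the migrating carbon itself. The forecaster judged that the nitrogen could push toward C1 and that the formyl carbon should be a reasonable acceptor, but it expected this help to leave the barrier very high. On the position of the transition state, the forecaster argued that the products should be stable closed-shell molecules, while it held that the amide bonds of the reactant would be strong. From this it expected a mildly uphill step, and so it guessed a central transition state. For the geometry, the forecaster pictured the methyl carbon sitting almost evenly between C1 and C9. It expected the breaking C3-C1 bond to be clearly stretched and the forming C3-C9 bond to be slightly longer still.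

Then the calculation, geometry ahead of energies. The saddle point shows 1.89 Å for C3-C9 and 2.14 Å for C3-C1 and 1.58 Å for N5-C9 at the transition state. For the two bonds to the methyl carbon, C3-C1 at the transition state, 2.14 Å, is longer than C3-C9, 1.89 Å. A word on terms: by bond order is meant the Wiberg bond order in the IAO basis, by charge the IAO charge, at B3LYP-D3(BJ)/def2-SVP on the data set's geometries. On how far each bond has come: C3-C9 stands at 54% of its change in bond order at the transition state, and C3-C1 stands at 72% of its change in bond order. For the bond from nitrogen to the formyl carbon, N5-C9 stands at 39% of its change in bond order. The calculation also gives an N5-C1 bond order of 1.50. Over the whole ring, the three forming and breaking bonds have made 55% of their change in bond order on average.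

For the energies a convention is needed: barriers are counted from the reactant as the data set optimised it on its own; unless something else is named they are given in electronic energy, in the gas phase, at B3LYP-D3/TZVP. The energies are the RGD1 data set's own, at B3LYP-D3/TZVP; the set assigned the saddle point to this reaction with a trained classifier and reports no path followed from it at a DFT level; bond orders and charges are ours, at B3LYP-D3(BJ)/def2-SVP on the data set's geometries. The calculation gives a barrier of 81.6 kcal/mol in electronic energy at B3LYP-D3/TZVP in the gas phase (above the reactant as the data set optimised it on its own). Between the two sides it gives a reaction energy of 22.9 kcal/mol in electronic energy at B3LYP-D3/TZVP in the gas phase (between the molecules of the two sides, each as the data set optimised it on its own). For the way back it gives a reverse barrier of 58.7 kcal/mol in electronic energy at B3LYP-D3/TZVP in the gas phase (above the separate products, each as the data set optimised it on its own).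

That leaves the verdicts, item by item. On the height of the climb: the blind forecast of 62.0 kcal/mol for the barrier in electronic energy at B3LYP-D3/TZVP in the gas phase (above the reactant as the data set optimised it on its own) came out 19.6 kcal/mol too low. On the forming bond: the blind forecast of 2.15 Å for C3-C9 at the transition state came out 0.26 Å too long. On the breaking bond to the methyl carbon: the forecast of 2.05 Å for C3-C1 came out 0.09 Å too short, which counts as a hit. On the position of the saddle point: the blind forecast that the transition state would be central holds: this is a central transition state.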